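`COc1ccc([N-:5][N+:1]#[C:6]C)cc1.C[N:9]=[CH2:4]`

The bonds I have to make are C6-N9 and N5-C4, in `COc1ccc([N-:5][N+:1]#[C:6]C)cc1.C[N:9]=[CH2:4]>>COc1ccc([N:5]2[N:1]=[C:6](C)[N:9](C)[CH2:4]2)cc1`. The step drawn here, read from left to right, is a 1,3-dipolar cycloaddition of a nitrile imine to an imine. I start with the left-hand partner, `COc1ccc([N-:5][N+:1]#[C:6]C)cc1`. Its chain runs N5, N1, C6. N5 carries the formal negative charge and sits on a benzene ring. That ring holds a methoxy group para to N5. N1 carries the formal positive charge. C6 carries a methyl group, and C6-N1 is drawn triple.

Now the other partner, `C[N:9]=[CH2:4]`. N9 carries a methyl group. C4 is a methylene end, and N9-C4 is drawn double.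

I write down what the drawing demands. C6 must bind N9. N5 must bind C4. N9-C4 drops to a single bond. C6-N1 ends up drawn double. N1-N5 is drawn single on both sides.

The ring in `COc1ccc([N:5]2[N:1]=[C:6](C)[N:9](C)[CH2:4]2)cc1` has five atoms: N5, N1, C6, N9 and C4. I walk around it once to be sure. N5 joins N1, N1 joins C6, C6 joins N9, N9 joins C4, and C4 closes back onto N5. Good. The atoms are settled.

Two things are open to me: the place of the transition state, and the order of the two new bonds. I fix my terms now. What follows is electronic energy at B3LYP-D3(BJ)/def2-SVP in the gas phase, with each barrier counted from the complex of the two partners, wherever nothing else is named. By bond order is meant the Wiberg bond order in the IAO basis, by charge the IAO charge.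

I put my eye on C6 and N9, then on N5 and C4: at 1% of the stretch of the path in which the bonds change, the electronic energy at B3LYP-D3(BJ)/def2-SVP in the gas phase is 6.3 kcal/mol above the complex of the two partners, with C6-N9 at 2.55 Å (bond order 0.06), N5-C4 at 2.70 Å (0.06).

Where does the transition state lie? The transition state is reached at 20% of the stretch of the path in which the bonds change. Judged by how far the bond changes have come at the transition state, 19% on average (under 40% early, over 60% late), the transition state is early; the per cent of the stretch says where it lies on the way, which is another measure.

How high does it stand? The climb comes out as a 9.0 kcal/mol barrier in electronic energy above the complex of the two partners at B3LYP-D3(BJ)/def2-SVP in the gas phase. Next to that stands a 10.0 kcal/mol barrier in electronic energy above the complex of the two partners at ωB97M-V/def2-TZVP//B3LYP-D3(BJ)/def2-SVP in the gas phase.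

Do C6-N9 and N5-C4 change together or one after the other? Along the path C6-N9 changes before N5-C4. I pin that down bond by bond: C6-N9 has made half of its change by 31% of the stretch of the path in which the bonds change, and N5-C4 has made half of its change by 67% of that stretch. The path runs in two stages through a single transition state, with no minimum between them.

I check N5 and C4 once more, with C6 and N9 beside them: at 98% of the stretch of the path in which the bonds change, the electronic energy at B3LYP-D3(BJ)/def2-SVP in the gas phase is 38.2 kcal/mol below the complex of the two partners, with C6-N9 at 1.42 Å (bond order 1.04), N5-C4 at 1.53 Å (0.94).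

The point at 98% of that stretch is not the path's end: its energy stands 14.2 kcal/mol above the minimum at the product end of the path. The calculation gives a -52.4 kcal/mol reaction energy in electronic energy between the minima at the two ends of the path at B3LYP-D3(BJ)/def2-SVP in the gas phase.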